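In `CN(C)C(=O)[C:1]1=[CH:7][C@H:5]2[O:3][C:8](=O)[C@:6]1(C(F)(F)F)[CH:9]=[CH:4]2>>O=[C:8]=[O:3].CN(C)C(=O)[c:1]1[c:6](C(F)(F)F)[cH:9][cH:4][cH:5][cH:7]1` the bonds to be broken are C6-C8 and C5-O3, and every other change falls on a bond whose two atoms are already joined. As drawn, from left to right, this step is a retro-Diels-Alder loss of carbon dioxide from the bicyclic adduct of a 2-pyrone and an alkyne.

The reactant `CN(C)C(=O)[C:1]1=[CH:7][C@@H:5]2[CH:4]=[CH:9][C@@:6]1(C(F)(F)F)[C:8](=O)[O:3]2` is a bicycle with two bridgehead carbons, C5 and C6, linked by three bridges of two atoms each: C1 and C7, C9 and C4, C8 and O3. Each pair of bridges closes a six-membered ring, which makes three such rings, and two of them contain the lactone link O3-C8. C5 bears one hydrogen and is bonded to C4, C7 and O3. C6 bears no hydrogen: its four bonds go to C1, C9, C8 and the trifluoromethyl group. C1 carries the dimethylamide group and is double-bonded to C7, which bears a hydrogen. C9 and C4 each bear a hydrogen and share the second carbon-carbon double bond. C8 is a carbonyl carbon, with a double bond to its exocyclic oxygen and single bonds to O3 and C6.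

Breaking C6-C8 and C5-O3 removes the bridge of C8 and O3 from the bicycle, and the carbon ring of C1, C7, C5, C4, C9 and C6 remains. O3-C8 rises to a double bond, and C8 stands between two doubly bonded oxygens in `O=C=O`. C6-C9, C6-C1, C4-C5 and C5-C7 gain double-bond character, while C9-C4 and C1-C7 lose double-bond character. All four hydrogens stay on the carbons that bear them. New in `CN(C)C(=O)[c:1]1[cH:7][cH:5][cH:4][cH:9][c:6]1C(F)(F)F` is the benzene ring of those six carbons, where C1 bears the dimethylamide group, its neighbour C6 the trifluoromethyl group, and C7, C5, C4 and C9 one hydrogen each.

B3LYP-D3(BJ)/def2-SVP for energies, geometries and harmonic frequencies alike, an ideal gas at 298.15 K and 1 atm; in this class one molecule passes through the saddle point, and barriers count from the reactant at its lowest located minimum. The Gibbs free energy of activation is the electronic barrier plus the changes in zero-point energy and thermal enthalpy, plus the entropy term, which is minus the temperature times the change in entropy. In electronic energy 13.8 kcal/mol, in free energy 12.7 kcal/mol: this reaction's correction comes to -1.1 kcal/mol. In the 163 reactions counted for this class the median correction is -1.9 kcal/mol, four in five from -2.2 kcal/mol to -1.5 kcal/mol; here it lies over that range. For a further reaction of the class: its electronic barrier less 1.9 kcal/mol, margin 0.4 kcal/mol: enough in at least four of five counted reactions. Here: 11.9 kcal/mol with the median correction, 12.7 kcal/mol by the calculation: 0.8 kcal/mol apart, outside the margin.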